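`C/[CH:7]=[CH:3]/[C:8](N)(O)[NH2:5]`

Take nothing on trust and begin with the drawing. C8 carries a hydroxyl group and two amino groups, one of them being N5. C3 is the alkene carbon next to C8, and C7 is the far alkene carbon, which bears a methyl group. The reaction as drawn is `C/[CH:7]=[CH:3]/[C:8](N)(O)[NH2:5]>>C[C@H:7]1[C@H:3]([NH2:5])[C@:8]1(N)O`. Two bonds form, C8-C7 and N5-C3, and C8-N5 breaks. C3-C7 drops to a single bond. The product holds a three-membered ring of C3, C7 and C8, with N5 now on C3, while the hydroxyl group and the other amino group stay on C8.

What should happen first? From these structures the forecaster reasoned that N5 would lean toward C3 and bridge C8 and C3. That bridging should weaken C8-N5. The forecaster expected the C7 end to swing in only once N5 had largely moved, with ring closure as the latest event. The forecaster concluded that the transition state would sit late. A second phase of ring closure should then lie behind it, so one transition state would separate two stages. The forecaster judged the height of the barrier from the three-membered ring and the bridged nitrogen.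

Those claims now go to the calculation. What follows is electronic energy at B3LYP-D3(BJ)/def2-SVP in the gas phase wherever nothing else is named, with each barrier counted from the minimum at the reactant end of the path, and by bond order is meant the Wiberg bond order in the IAO basis.

Start with N5: where does it stand between C8 and C3 at the first point worth testing? At 24% of the stretch of the path in which the bonds change the electronic energy at B3LYP-D3(BJ)/def2-SVP in the gas phase is 66.8 kcal/mol above the minimum at the reactant end of the path, with C8-C7 at 2.45 Å (bond order 0.01), N5-C3 at 2.12 Å (0.19), C8-N5 at 2.19 Å (0.35).

Where on that stretch does the saddle point sit? The transition state comes at 35% of the stretch of the path in which the bonds change. On its position, the blind forecast that the transition state would be late does not hold: judged by how far the bond changes have come at the transition state, 48% on average (under 40% early, over 60% late), the transition state is central; the per cent of the stretch says where it lies on the way, which is another measure.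

How high is that saddle point? In the calculation it carries an 81.3 kcal/mol barrier in electronic energy above the minimum at the reactant end of the path at ωB97M-V/def2-TZVP//B3LYP-D3(BJ)/def2-SVP in the gas phase. The computed profile itself has a 77.2 kcal/mol barrier in electronic energy above the minimum at the reactant end of the path at B3LYP-D3(BJ)/def2-SVP in the gas phase. The blind forecast of 55.0 kcal/mol for the barrier in electronic energy above the minimum at the reactant end of the path at B3LYP-D3(BJ)/def2-SVP in the gas phase came out 22.2 kcal/mol too low.

Now test C8-N5 against C8-C7: which of the two moves before the other? Along the path C8-N5 changes before C8-C7. The blind forecast that N5-C3 would change before C8-C7 along the path has the numbers leaning for it: they put N5-C3 ahead, though not by enough on every measure for a firm call. As for the shape of the path, the forecast that the path would run in two stages holds: the path runs in two stages through a single transition state, with no minimum between them.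

One more check on C8-C7 and N5-C3: what do their lengths and bond orders show further on? At 50% of the stretch of the path in which the bonds change the electronic energy at B3LYP-D3(BJ)/def2-SVP in the gas phase is 67.2 kcal/mol above the minimum at the reactant end of the path, with C8-C7 at 2.31 Å (bond order 0.39), N5-C3 at 1.52 Å (0.88), C8-N5 at 2.36 Å (0.07). At 50% of that stretch the path is not yet at its end: the energy there lies 54.4 kcal/mol above the minimum at the product end of the path. The calculation finds a reaction energy in electronic energy between the minima at the two ends of the path at B3LYP-D3(BJ)/def2-SVP in the gas phase that comes to 12.8 kcal/mol.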